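Here is all the forecaster saw, class, and you see the same: `C[C@@H](Cc1nsc(Nc2ccc(Cl)c(Cl)c2)n1)[OH:7].Cn1cc[n+:2]([C:4](C)=O)c1.CC(=O)[O-:1]>>C[C@@H](Cc1nsc(Nc2ccc(Cl)c(Cl)c2)n1)[O:7][C:4](C)=O.CC(=O)[OH:1].Cn1cc[n:2]c1`. The forecaster thought of the hydroxyl oxygen O7 attacking the acetyl carbon C4 as the acetate removed H7.

As drawn, the step is an acyl transfer from an acyl imidazolium ion to an alcohol, with a carboxylate taking the proton.

Read the drawing with me. O7 of the substrate carries H7. C4 of the acetyl methylimidazolium is bonded to N2 of the cationic ring, and O1 of the acetate carries the negative charge. O7-C4 and H7-O1 form; C4-N2 and O7-H7 break.

What would a forecaster make of the barrier? The forecaster pictured the reactants in the gas phase as a tightly bound cluster. Electrostatics should hold the acetate against the cationic ring. The alcohol should sit in contact with the acetate. That ion pairing was thought to stabilise the reactants. The acetate would have to stay near the alcohol during the attack on the carbonyl. The forecaster judged the acyl group to be strongly activated because the cationic ring should be an excellent leaving group. The forecaster assumed the side chain to be remote from the electronic demand. The barrier should then be mostly the cost of reorganising the ion pair and distorting the carbonyl.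

And the proton? The forecaster argued that an alkoxide alone would be a much stronger base than acetate. Transfer to O1 should then be favoured once O7 was committed to C4. The forecaster reasoned that proton motion had to be coupled to the attack because a free alkoxide would never form. The transition state should therefore show the proton in flight between O7 and O1. The forecaster expected it somewhat past the midpoint toward the acetate, since positive charge developing on O7 should acidify that hydrogen.

Now put the calculation beside all that.

The source of both energies and geometries is OrbMol v2, a neural network potential. The potential approximates ωB97M-V/def2-TZVPD. A small network taught on like steps at the potential's target DFT level adjusted the electronic energies and left the geometries unchanged.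

The measure is gas-phase electronic energy, from the path's first minimum; in that minimum the molecules lie together as a single complex.

How far apart do the two sides lie? The step comes with a reaction energy of -15.8 kcal/mol between the two end minima, the products lying together as one complex. How large is the barrier? The computation returns a barrier that comes to 13.2 kcal/mol. The blind guess of 11.0 kcal/mol for the barrier was 2.2 kcal/mol too low. Just one starting conformer and arrangement of the partners was followed.

Turn now to the heavy atoms. In the reactant you find C4-N2 of length 1.45 Å at the reactant end. The computed saddle point shows C4-N2 at 1.53 Å at the saddle point and O7-C4 at 1.87 Å at the saddle point. The product has O7-C4 measuring 1.36 Å at the product end of the path.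

What do the bonds carry at the transition state? The bond orders are Wiberg values, computed with GFN2-xTB. For the two bonds to C4 you read O7-C4 with a bond order of 0.41 at the saddle point and C4-N2 with a bond order of 0.79.

Where is the proton? Look at O7 in the reactant, which has O7-H7 of length 0.99 Å at the reactant end of the path. The saddle point shows O7-H7 with a bond order of 0.32 in the transition structure and O7-H7 at 1.27 Å in the transition state. The forecast of 1.26 Å for O7-H7 came out 0.01 Å too short.

Last, the acetate side. The product has an H7-O1 separation of 0.99 Å at the product end of the path. The saddle point carries H7-O1 with a bond order of 0.51 at the saddle and H7-O1 at 1.15 Å in the transition state. The guess of 1.17 Å for H7-O1 was 0.02 Å too long. Zero-point energy is missing from the electronic energies, while a hydrogen moves in this step. The path ends with the imidazole off the carbon, and a shallow adduct in between cannot be ruled out at the reference level.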